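`O=[c:9]1[o:2][n:3][c:6](-[c:7]2ccc(-c3ccncc3)nc2)[o:8]1`

Read as drawn, the reactant bears a pyridine ring on C6 and a doubly bonded exocyclic oxygen on C9, while the ring atoms N3, O2 and O8 bear no substituent. The reaction is `O=[c:9]1[o:2][n:3][c:6](-[c:7]2ccc(-c3ccncc3)nc2)[o:8]1>>O=[C:9]=[O:2].c1cc(-c2cc[c:7]([N:3]=[C:6]=[O:8])cn2)ccn1`. As drawn, from left to right, this step is a loss of carbon dioxide from a dioxazolone to an isocyanate (the Lossen type).

The reactant `O=[c:9]1[o:2][n:3][c:6](-[c:7]2ccc(-c3ccncc3)nc2)[o:8]1` is built around a five-membered ring of two carbons, two oxygens and one nitrogen. Going round that ring, one meets C9, O2, N3, C6 and O8, and O8 closes back onto C9. C6 is therefore bonded to N3 and O8 within the ring and to C7 outside it. C9 is flanked by the two ring oxygens, O2 and O8. N3 sits between O2 and C6, and its neighbour O2 is the oxygen attached to C9.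

C7 is a carbon of the pyridine ring and bears no hydrogen. Its two ring neighbours are both CH carbons, and one of them stands directly next to the pyridine nitrogen. The carbon para to C7 bears a second pyridine ring, attached through the carbon para to that ring's own nitrogen. This second ring and the pyridine nitrogen are untouched by the step and appear unchanged in the product `O=C=Nc1ccc(-c2ccncc2)nc1`.

Now the bonds. C7-C6 breaks, and C7-N3 forms: the pyridine ring leaves C6 and ends up on N3, the neighbouring atom of the five-membered ring. In the same step N3-O2 breaks and C9-O8 breaks, and with these two bonds gone the five-membered ring is open. One bond thus forms and three break.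

Two further bonds change their order. C6-O8 rises to a double bond, and O2-C9 rises to a double bond. The ring is thereby divided into two pieces. C9 leaves with O2 and its exocyclic oxygen as carbon dioxide, `O=C=O`. N3, C6 and O8 remain as a chain, the isocyanate group, bound through N3 to C7 of the pyridine ring.

Energies are electronic, at B3LYP-D3(BJ)/def2-SVP in the gas phase, counted from the minimum at the reactant end of the path; how far a bond has come means the share made of its change in Wiberg bond order between the path's two ends. 42.2 kcal/mol up to the saddle point, -46.7 kcal/mol from end to end of the path. At the saddle point C7-N3 measures 2.15 Å (bond order 0.16), C7-C6 measures 1.52 Å (bond order 0.85), N3-O2 measures 1.92 Å (bond order 0.36) and C9-O8 measures 2.14 Å (bond order 0.19). At the saddle point the four forming and breaking bonds have come 45% of their way on the mean; its class, 65 steps computed alike, has a median of 45%, with eight of ten from 44% to 46%: this step lies at that median. Halved at the median of their reaction energies, -46.0 kcal/mol, these steps show a median of 45% at the saddle points of the more downhill half and of 46% in the other half: within a point of each other: in this class the two halves do not part; this step is of the more downhill half. From class to class: of the 87 classes computed alike, the third whose median reaction energies are the most downhill (-107.9 kcal/mol to -31.5 kcal/mol) has its classes' saddle points at a median of 27%, the middle third 39%, the third at the uphill end (-9.5 kcal/mol to +39.7 kcal/mol) 51%; this step's class, at -46.0 kcal/mol, is of the first third; for related steps textbooks know this direction, the more downhill the earlier the saddle point, as the Hammond postulate. In this step's class the bonds have come within one point of the class's median in eight of ten or more of the steps: so much to allow for on a next step of the class.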